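`FC(F)(F)[C:4]#[N+:8][S-:7].[CH2:1]=[CH2:5]`

Pair notes, one group changed. As drawn, both reactions add ethylene, `[CH2:1]=[CH2:5]`, across the chain C4, N8, S7, and the two partners on that side are `FC(F)(F)[C:4]#[N+:8][S-:7]` and `[CH:4]#[N+:8][S-:7]`. C4 carries a trifluoromethyl group in one member and a hydrogen in the other. N8 and S7 carry no substituent, and ethylene is the same in both. C4-C1 and S7-C5 are the two new bonds. C1-C5 drops to a single bond, and C4-N8 drops from a triple to a double bond. The product is a five-membered ring, `FC(F)(F)[C:4]1=[N:8][S:7][CH2:5][CH2:1]1` or `[CH:4]1=[N:8][S:7][CH2:5][CH2:1]1`. So the group stands directly on an atom that gains a bond, two bonds along the chain from S7.

The forecaster reasoned that any difference between the members had to come from the group's effect on the chain. It expected the filled orbital of ethylene to donate into the empty orbital of that chain. The trifluoromethyl group should pull the empty orbital down by induction and tighten the interaction at the transition state. The forecaster judged that the cost of distortion would be similar in both members, leaving the orbital effect to decide. It concluded that the trifluoromethyl member would have the lower barrier, and it reasoned that an inductive effect alone would limit the gap.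

Barriers are counted from the separated molecules; unless something else is named they are given in electronic energy, in the gas phase, at ωB97M-V/def2-TZVP//B3LYP-D3(BJ)/def2-SVP. On the ordering of the two barriers: the blind forecast that the trifluoromethyl member would have the lower barrier holds: the barrier in electronic energy above the separated molecules at ωB97M-V/def2-TZVP//B3LYP-D3(BJ)/def2-SVP in the gas phase for the trifluoromethyl member, 3.3 kcal/mol, is lower than that for the hydrogen member, 7.7 kcal/mol. The blind forecast of 1.5 kcal/mol for the gap by which the trifluoromethyl member would lie below the other, both barriers taken in electronic energy above the separated molecules at ωB97M-V/def2-TZVP//B3LYP-D3(BJ)/def2-SVP in the gas phase, came out 2.9 kcal/mol too small.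

In the calculation, the barrier in electronic energy above the separated molecules at ωB97M-V/def2-TZVP//B3LYP-D3(BJ)/def2-SVP in the gas phase of the trifluoromethyl member lies 4.4 kcal/mol below that of the hydrogen member. For comparison, the barrier in electronic energy above the separated molecules at B3LYP-D3(BJ)/def2-SVP in the gas phase for the hydrogen member, 3.4 kcal/mol, is higher than that for the trifluoromethyl member, -0.6 kcal/mol. Both members end in the ring, and the reaction energy in electronic energy between the separate, relaxed molecules of the two sides at ωB97M-V/def2-TZVP//B3LYP-D3(BJ)/def2-SVP in the gas phase for the trifluoromethyl member, -64.7 kcal/mol, is lower than that for the hydrogen member, -54.7 kcal/mol.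

Now the two transition states. The bond orders are of Wiberg's kind, in the IAO basis and the charges are IAO charges, at B3LYP-D3(BJ)/def2-SVP. The transition state is early in both members. Also, the two members are about the same in the mean share of their change in bond order that the two forming bonds have made, the charge on C1, the charge on C5 and the synchronicity, all at the transition state. The atom to ask about next is C4, the one that carries the group: the charge on C4 at the transition state of the hydrogen member, -0.05 e, is more negative than that at the transition state of the trifluoromethyl member, 0.03 e. Then the other end of the chain, where S7 takes up its new bond: the charge on S7 at the transition state of the trifluoromethyl member, 0.06 e, is more positive than that at the transition state of the hydrogen member, 0.02 e.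

Does the charge on S7 at the transition state go along with the barrier in this pair?

In this pair the lower barrier in electronic energy above the separated molecules at ωB97M-V/def2-TZVP//B3LYP-D3(BJ)/def2-SVP in the gas phase goes with the more positive charge on S7 at the transition state.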